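Look at what sits on the reacting atoms in `CC(C)/[CH:4]=[S+:9]/[O-:7].C1CC([CH:3]=[CH2:2])C1>>CC(C)[C@@H:4]1[S:9][O:7][CH2:2][C@@H:3]1C1CCC1`. As drawn, from left to right, this step is a 1,3-dipolar cycloaddition of a sulfine (a thiocarbonyl oxide) to an alkene. This sulfine has two forms, and this step starts from the one with the larger group on carbon across from the oxygen; its barrier and reaction energy count from that form alone. What does the sulfine carry? C4 bears an isopropyl group and one hydrogen and is double-bonded to S9, which carries the formal plus charge; O7, single-bonded to S9, carries the formal minus charge. And the alkene? It is a vinyl group on a cyclobutane ring: C3 bears one hydrogen and the cyclobutyl group, and C2 is a methylene end. Which bonds change? Two bonds form, C4-C3 and O7-C2, and each joins one end of the three-atom chain C4, S9, O7 to one alkene carbon. C3-C2 drops to a single bond, and C4-S9 drops to a single bond as well. The transition state is endo, with cyclobutyl as the reference group. What is new in the product? It has a five-membered ring with S9 and O7 side by side and no formal charges. C4 now bears its isopropyl group and C3 its cyclobutyl group on neighbouring ring carbons, each a stereocentre as drawn, and C2 is a methylene group on O7. Measured from the separated molecules, the two barriers share one level, B3LYP-D3(BJ)/def2-SVP, which also gave geometries and harmonic frequencies; each gas counts as ideal, 1 atm, 298.15 K; in this class two molecules meet at the saddle point. Zero-point energy, thermal enthalpy and entropy all change on the way up; the first two changes, and minus the temperature times the third, make the electronic barrier a free energy of activation. In free energy the barrier of this step reads 25.9 kcal/mol, in electronic energy 10.8 kcal/mol: they differ by the correction, +15.1 kcal/mol. The entropy term alone comes to +14.3 kcal/mol: at the saddle point two molecules move as one unit, and free motion has turned into vibration. In the 491 steps counted for this class the median correction is +14.9 kcal/mol, four in five from +14.0 kcal/mol to +15.8 kcal/mol; this step's correction lies inside that range. A margin of 0.9 kcal/mol around the electronic barrier plus 14.9 kcal/mol took in at least four in five of these steps: keep it for a further step. Here: 25.7 kcal/mol by the sum, 25.9 kcal/mol by the calculation: 0.2 kcal/mol apart, inside the margin. A basis as small as def2-SVP describes oxidised sulfur poorly. With the geometries unchanged, a better level, ωB97M-V/def2-TZVP, gives this step an electronic barrier of 21.9 kcal/mol.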